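What could the forecaster see, and what was hidden? It saw the reactant `C=[C:3]=[CH:9][C:8](=O)[CH:6]=O` and the product `C=[C:3]1[C:8](=O)[CH:9]1[CH:6]=O`, the list of bonds that change, and the level and the medium. It saw no number of the calculation.

What do the drawn structures say? In the reactant C8 is bonded to C9 and to C6, and C9 is bonded to C3. In the product C8-C3 is a new bond that closes a ring of three carbons, C3, C8 and C9. The formyl carbon has changed its place: C6-C9 forms and C8-C6 breaks. The reacting atoms C3, C9, C6 and C8 make up a ring of four atoms at the saddle point.

How did the forecaster reason toward a barrier? The forecaster pictured the migrating formyl carbon in a bridged arrangement, partly bonded to both of its neighbours. It reasoned that the ring closure would have to happen in the same event. The forecaster argued that three carbons would have to rehybridise at once, with bent bonding around the ketone carbon. It thought that the two oxygen-bearing groups would do nothing much to stabilise such a bridge. A high barrier was therefore expected.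

How did it reason toward the look of the transition state? The forecaster judged the product to be an energy-rich small ring with an exocyclic double bond. It inferred that the transition state should look like the product. Both bonds of the migrating carbon were expected to have changed a good deal there.

What does the saddle point look like? The calculation gives 1.54 Å for C8-C3 and 2.44 Å for C6-C9 and 1.90 Å for C8-C6 at the transition state. Between the two bonds of the formyl carbon, C8-C6 at the transition state, 1.90 Å, is shorter than C6-C9, 2.44 Å.

How far has each bond changed? A word on definitions: the charges are IAO charges and the bond orders are of Wiberg's kind, in the IAO basis, at B3LYP-D3(BJ)/def2-SVP on the data set's geometries. For the ring-closing bond the calculation gives C8-C3 with a bond order of 0.80 at the transition state, and C8-C3 stands at 74% of its change in bond order. For the bond that breaks, C8-C6 stands at 58% of its change in bond order. For the bond that receives the formyl carbon, C6-C9 stands at 16% of its change in bond order. Over all of them, the three forming and breaking bonds have made 49% of their change in bond order on average. The calculation also gives a synchronicity of 0.66 at the transition state.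

How high is the barrier? As a convention, energies are given in electronic energy at B3LYP-D3/TZVP in the gas phase, unless something else is named, and a barrier is counted from the reactant as the data set optimised it on its own. The RGD1 data set gives the energies, at B3LYP-D3/TZVP; ours, on the set's geometries, are the bond orders and charges, at B3LYP-D3(BJ)/def2-SVP; the set assigned the saddle point to this reaction with a trained classifier, and it reports no path followed from it at a DFT level. The calculation gives a barrier in electronic energy at B3LYP-D3/TZVP in the gas phase (above the reactant as the data set optimised it on its own) that comes to 82.6 kcal/mol. Between the two sides it gives a reaction energy of 18.6 kcal/mol in electronic energy at B3LYP-D3/TZVP in the gas phase (between the molecules of the two sides, each as the data set optimised it on its own). For the way back it gives a reverse barrier in electronic energy at B3LYP-D3/TZVP in the gas phase (above the product as the data set optimised it on its own) that comes to 64.0 kcal/mol.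

What became of the forecast, item by item? On the barrier: the blind forecast of 55.0 kcal/mol for the barrier in electronic energy at B3LYP-D3/TZVP in the gas phase (above the reactant as the data set optimised it on its own) came out 27.6 kcal/mol too low. On the place of the transition state: the blind forecast that the transition state would be late does not hold: the transition state is central. On the forming bond of the formyl carbon: the blind forecast of 1.95 Å for C6-C9 at the transition state came out 0.49 Å too short. On its breaking bond: the forecast of 2.05 Å for C8-C6 came out 0.15 Å too long, which counts as a hit.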